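`C[Si](C)(C)/[CH:9]=[CH:8]/[CH2:7][B:4](Cl)Cl>>C[Si](C)(C)[C@H:9]([CH:8]=[CH2:7])[B:4](Cl)Cl`

`Clc1ccccc1/[CH:9]=[CH:8]/[CH2:7][B:4](Cl)Cl>>Clc1ccccc1[C@H:9]([B:4](Cl)Cl)[CH:8]=[CH2:7]`

Each of the two reactions drawn here, read from left to right, is a 1,3-borotropic shift of an allylboron compound.

Common to both reactions is a boron atom, B4, carrying two chlorine atoms and attached to a chain of three carbon atoms, C7, C8 and C9. In each reactant, B4 is bonded to the methylene carbon C7, and a double bond joins C8 and C9. In both reactions, the new bond B4-C9 forms and the bond B4-C7 breaks, so the boron atom ends up at the opposite end of the chain. In the same step, C7-C8 rises to a double bond and C8-C9 drops to a single bond. The one group that is changed sits on C9, an atom that gains a bond in the reaction. In the trimethylsilyl member, that group is a silicon atom bearing three methyl groups, and silicon is the atom bonded to C9. In the 2-chlorophenyl member, it is a benzene ring bonded to C9 through a ring carbon, with a chlorine atom on the adjacent ring position. In each product, C9 carries one hydrogen, B4, the changed group and C8, while C8 and C7 form a vinyl group ending in a methylene carbon.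

Which barrier is the lower is said only for gaps over 1.0 kcal/mol; the energies at both levels rest on the geometries optimised at B3LYP-D3(BJ)/def2-SVP; the two barriers have one kind of zero: the reactant at its lowest located minimum; the numbers compared are electronic energies in the gas phase.

At B3LYP/def2-SVP, the trimethylsilyl member has a barrier of 24.7 kcal/mol and the 2-chlorophenyl member one of 28.5 kcal/mol; the gap is 3.8 kcal/mol, and the lower barrier is the trimethylsilyl member's.

At B3LYP-D3(BJ)/def2-SVP the barrier is 21.2 kcal/mol for the trimethylsilyl member and 25.8 kcal/mol for the 2-chlorophenyl member; between the two lies a gap of 4.6 kcal/mol, the trimethylsilyl member being the lower.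

With the change of level the trimethylsilyl member's barrier moves by -3.5 kcal/mol and the 2-chlorophenyl member's by -2.7 kcal/mol; the gap, the 2-chlorophenyl member's barrier less the trimethylsilyl member's, goes from +3.8 kcal/mol to +4.6 kcal/mol: a move of 0.8 kcal/mol.

Taking the counted pairs of the class together, 90 pairs of 91 reactions, the same change of level moves a barrier by 2.5 kcal/mol in the median and a pair's gap by 0.8 kcal/mol, sizes without sign; eight of ten gaps move by 1.1 kcal/mol or less; among the 57 pairs with a called gap at B3LYP/def2-SVP the order is the same at B3LYP-D3(BJ)/def2-SVP for 52, the other way round for none and too close to call for 5; this pair is one of those counted.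

With a further pair of the class in view, what the gap is at B3LYP/def2-SVP serves as the estimate at B3LYP-D3(BJ)/def2-SVP, and 1.1 kcal/mol is what eight of ten keep within; against a gap's 0.8 kcal/mol, a barrier's own median move is 2.5 kcal/mol: twice as much or more; none of these numbers says how accurate either level is.

With 0.8 kcal/mol, the move of this pair's gap lies within the 1.1 kcal/mol that eight of ten keep; the pair's order holds: the trimethylsilyl member has the lower barrier at B3LYP/def2-SVP and at B3LYP-D3(BJ)/def2-SVP.

How often such an estimate holds was counted on some computed cases of the class; for further cases it may hold less often.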